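Both members share one skeleton, drawn for the hydrogen member as `[H]/N=[CH:1]/[NH:9][C:8](N)=[O:7]` and for the amino member as `[H]/N=[C:1](\N)[NH:9][C:8](N)=[O:7]`. C1 is an imine carbon attached to N9, and N9 is attached to the urea carbon C8, which carries an amino group and the oxygen O7. In the step `[H]/N=[CH:1]/[NH:9][C:8](N)=[O:7]>>[H]/N=[CH:1]/[O:7]/[C:8](N)=[N:9]/[H]` the bond C1-O7 forms and the bond N9-C1 breaks, and the reacting atoms make a ring of four atoms at the transition state. The one change sits directly on C1, the atom that takes part in both of these bonds: a hydrogen in one member, an amino group in the other.

The forecaster pictured the migrating carbon as cation-like while it passes between the two heteroatoms. It reasoned that a carbon flanked by an additional nitrogen should spread such positive character over its neighbours. The forecaster thought that the extra conjugation in the amino reactant would be partly given up on the way, but it expected the support of the bridging carbon to weigh heavier. The amino member was therefore expected to have the lower barrier by a moderate margin.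

For the energies, what follows is electronic energy at ωB97M-V/def2-TZVP on geometries from B3LYP-D3(BJ)/def2-SVP in the gas phase wherever nothing else is named, with each barrier counted from the minimum at the reactant end of the path. As to which member comes out below, the blind forecast that the amino member would have the lower barrier does not hold: the barrier in electronic energy above the minimum at the reactant end of the path at ωB97M-V/def2-TZVP//B3LYP-D3(BJ)/def2-SVP in the gas phase for the amino member, 64.5 kcal/mol, is higher than that for the hydrogen member, 60.6 kcal/mol. On the size of the gap, the blind forecast of 4.0 kcal/mol for the gap by which the amino member would lie below the other, both barriers taken in electronic energy above the minimum at the reactant end of the path at ωB97M-V/def2-TZVP//B3LYP-D3(BJ)/def2-SVP in the gas phase, came out 7.9 kcal/mol too large. Stated from one member to the other, the barrier in electronic energy above the minimum at the reactant end of the path at ωB97M-V/def2-TZVP//B3LYP-D3(BJ)/def2-SVP in the gas phase of the amino member lies 3.9 kcal/mol above that of the hydrogen member.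

The substituent stands on C1. The bond to ask about next is N9-C1, the one that C1 gives up. In the optimised saddle points, N9-C1 at the transition state of the amino member, 1.89 Å, is longer than that bond at the transition state of the hydrogen member, 1.83 Å. For the bond that C1 takes on, C1-O7 at the transition state of the hydrogen member, 1.72 Å, is shorter than that bond at the transition state of the amino member, 1.82 Å. Lengths tell only part of how far a bond has come, and for the remainder the bond orders are of Wiberg's kind, in the IAO basis, at B3LYP-D3(BJ)/def2-SVP. By that count, the share of its change in bond order that N9-C1 has made at the transition state of the hydrogen member, 56%, and that at the transition state of the amino member, 59%, are about the same. For the new bond to oxygen, the share of its change in bond order that C1-O7 has made at the transition state of the hydrogen member, 52%, is larger than that at the transition state of the amino member, 45%. Within the hydrogen member, N9-C1 and C1-O7 are about equally far along at the transition state of the hydrogen member. Along the path as a whole, the transition state is central in both members. At the far end of the step, the reaction energy in electronic energy between the minima at the two ends of the path at ωB97M-V/def2-TZVP//B3LYP-D3(BJ)/def2-SVP in the gas phase for the amino member, 25.9 kcal/mol, is higher than that for the hydrogen member, 23.7 kcal/mol.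

Which distance at the transition state goes with the barrier in this pair?

In this pair the lower barrier in electronic energy above the minimum at the reactant end of the path at ωB97M-V/def2-TZVP//B3LYP-D3(BJ)/def2-SVP in the gas phase goes with the shorter N9-C1 distance at the transition state.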